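The question: how high is the barrier for joining `CO[C:8](C)=[C:2]=O` and `[O:7]=[CH:4]C1CCC1` into `CO[C@@]1(C)C(=O)O[C@H]1C1CCC1`, and how far does that number differ from one level of theory to the next?

In the ketene, C8 carries a methoxy group and a methyl group and is double-bonded to C2, which also bears a terminal oxygen. In the aldehyde, C4 carries a hydrogen and a cyclobutyl ring and is double-bonded to O7. Two bonds form, C8-C4 and C2-O7. C8-C2 drops to a single bond, and C4-O7 drops to a single bond. The product thus holds a four-membered ring with one oxygen in it, and the cyclobutyl ring stays in place as a substituent.

The saddle point and the minima on both sides were optimised at B3LYP-D3(BJ)/def2-SVP; every other level is a single point on those geometries. How high is the barrier at the level of the optimisation, and what is the energy of the whole step? What follows is electronic energy at B3LYP-D3(BJ)/def2-SVP in the gas phase wherever nothing else is named, with each barrier counted from the separated molecules. The calculation finds a barrier in electronic energy above the separated molecules at B3LYP-D3(BJ)/def2-SVP in the gas phase that comes to 9.7 kcal/mol. For the whole step it has a reaction energy of -44.2 kcal/mol in electronic energy between the separate, relaxed molecules of the two sides at B3LYP-D3(BJ)/def2-SVP in the gas phase.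

Next comes the level that keeps the basis set of the optimisation and carries no dispersion term. What do its single points give? The saddle point stands at a barrier in electronic energy above the separated molecules at B3LYP/def2-SVP//B3LYP-D3(BJ)/def2-SVP in the gas phase that comes to 17.0 kcal/mol. The whole step comes out with a reaction energy of -37.2 kcal/mol in electronic energy between the separate, relaxed molecules of the two sides at B3LYP/def2-SVP//B3LYP-D3(BJ)/def2-SVP in the gas phase. At B3LYP-D3(BJ)/def2-SVP, in electronic energy, the D3(BJ) dispersion term lowers the barrier, counted from the separated molecules, by 7.4 kcal/mol.

The remaining level has another functional and another basis set. What do the single points give here? For the saddle point they yield a barrier in electronic energy above the separated molecules at ωB97X-D/def2-TZVP//B3LYP-D3(BJ)/def2-SVP in the gas phase that comes to 17.3 kcal/mol. The whole step comes out with a reaction energy of -43.1 kcal/mol in electronic energy between the separate, relaxed molecules of the two sides at ωB97X-D/def2-TZVP//B3LYP-D3(BJ)/def2-SVP in the gas phase. Set against B3LYP-D3(BJ)/def2-SVP, ωB97X-D/def2-TZVP//B3LYP-D3(BJ)/def2-SVP raises the barrier, counted from the separated molecules, by 7.6 kcal/mol, both in electronic energy in the gas phase.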